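Looking at the two drawn molecules, the forecaster thought of a ring-closing addition of a four-carbon chain across a carbonyl group. The drawing itself is simple to read: partner A is `[CH2:5]=[CH:2]/[CH:7]=[CH:9]/C#N`, which bears C2, C5, C7 and C9, and partner B is `[O:6]=[CH:8]C1CC1`, which bears O6 and C8. In partner A the cyano group sits on C9, and C5 is the methylene end of the chain. In partner B the cyclopropyl ring hangs on C8, the carbonyl carbon. Two bonds form, C5-C8 and C9-O6, and they close a six-membered ring that holds one oxygen atom. Inside the old chain C5-C2 drops to a single bond, as does C7-C9, while C2-C7 rises to a double bond. The carbonyl bond C8-O6 drops to a single bond as well.

The forecaster reasoned that both molecules are short of electrons. It reasoned that the cyano group pulls the frontier orbitals of the chain down, and it thought of the carbonyl group as a weak, polarised reaction partner. To the forecaster neither way of pairing the orbitals looked good, so it expected an unaided thermal reaction to cost more than an all-carbon ring closure of like size. The forecaster judged the cyclopropyl group to be a small substituent that would neither hurt nor help.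

On the geometry, the forecaster mistook C5 for the electron-giving end of the chain, though the cyano group makes it the electron-seeking end, and pictured C8 as the electron-seeking end of the carbonyl group. The carbon-carbon contact was expected to be the tighter of the two at the saddle point. The forecaster argued that the oxygen is the less eager terminus, and it thought that C9 with its cyano group would be a poor mate for it. The carbon-oxygen distance should then still be long at that stage. The forecaster concluded that averaging over the two contacts would put the saddle point about midway between the two ends of the path.

Now to the calculation. The reacting atoms form a ring of six atoms in an exo arrangement, and the path has a single stage. The carbon-carbon contact comes out with C5-C8 measuring 1.98 Å at the transition state, on its way to C5-C8 measuring 1.53 Å at the product end of the path. On this distance, the blind forecast of 2.05 Å for C5-C8 at the transition state is 0.07 Å longer than the calculated value and counts as a hit. The optimised saddle point then has C9-O6 measuring 2.03 Å, against C9-O6 measuring 1.40 Å at the product end of the path. The blind forecast of 2.45 Å for C9-O6 at the transition state is 0.42 Å longer than the calculated value.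

How much bonding do these distances carry? A word on definitions is needed here: the charges are IAO charges and the bond orders are of Wiberg's kind, in the IAO basis, at B3LYP-D3(BJ)/def2-SVP. By that count C5-C8 stands at 51% of its change in bond order at the transition state, and C9-O6 stands at 37% of its change in bond order. For the pair, the two forming bonds have made 44% of their change in bond order on average. As to where the saddle point lies along the path, the blind forecast that the transition state would be central holds: the saddle point is central.

What remains is the cost, and for that a convention has to be fixed: energies are given in enthalpy at ωB97M-V/def2-TZVP//B3LYP-D3(BJ)/def2-SVP in the gas phase, unless something else is named, and a barrier is counted from the separated molecules. The ring closure ends with a reaction energy in enthalpy between the separate, relaxed molecules of the two sides at ωB97M-V/def2-TZVP//B3LYP-D3(BJ)/def2-SVP in the gas phase that comes to -17.0 kcal/mol. Getting there means crossing a 32.8 kcal/mol barrier in enthalpy above the separated molecules at ωB97M-V/def2-TZVP//B3LYP-D3(BJ)/def2-SVP in the gas phase. For that height, the blind forecast of 27.0 kcal/mol for the barrier in enthalpy above the separated molecules at ωB97M-V/def2-TZVP//B3LYP-D3(BJ)/def2-SVP in the gas phase lies 5.8 kcal/mol under the calculated value.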